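`C/[N:8]=[N+:3](\C)[N-:9]c1c(F)c(F)c(F)c(F)c1F.Cl[C:2]#[CH:1]>>C[N:8]1[N:3](C)[N:9](c2c(F)c(F)c(F)c(F)c2F)[C:2](Cl)=[CH:1]1`

`C/[N:8]=[N+:3](\C)[N-:9]c1ccc(F)cc1.Cl[C:2]#[CH:1]>>C[N:8]1[N:3](C)[N:9](c2ccc(F)cc2)[C:2](Cl)=[CH:1]1`

Read from left to right, both reactions drawn here are of one class: each is a 1,3-dipolar cycloaddition of an azimine to an alkyne.

In both reactions the alkyne is the same, and so is the chain of three nitrogen atoms that adds across it. The alkyne carries a hydrogen on C1 and a chlorine on C2, with a triple bond between the two carbons. The azimine is an open chain running N8, N3, N9. N8 bears a methyl group and is double-bonded to N3; N3 bears the second methyl group and a formal positive charge; N9 bears a formal negative charge and an aryl ring. In each of the pentafluorophenyl member and the 4-fluorophenyl member, two bonds form: N8-C1 joins one end of the chain to the hydrogen-bearing carbon, and N9-C2 joins the other end to the chlorine-bearing carbon. No bond breaks outright in the drawing: N8-N3 drops to a single bond, and C1-C2 drops to a double bond. The one group that differs is the aryl ring, which stands directly on N9, an atom that receives a new bond. In the pentafluorophenyl member, all five remaining ring carbons bear fluorine; in the 4-fluorophenyl member, a single fluorine stands on the ring carbon opposite N9, and the other four ring carbons that remain carry hydrogen. Each product is an uncharged ring of five atoms, N8, N3, N9, C2 and C1, in which the two methyl groups, the aryl group, the chlorine and the hydrogen stay on the atoms that bore them.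

A barrier means, for both members, the height above the separated molecules; the kind of energy and the medium stay the same throughout: electronic energy, in the gas phase; at 1.0 kcal/mol or less a gap counts as too close to call; the energies at both levels rest on the geometries optimised at B3LYP-D3(BJ)/def2-SVP. The barriers at M06-2X/def2-TZVP are 19.9 kcal/mol for the pentafluorophenyl member and 17.2 kcal/mol for the 4-fluorophenyl member, a gap of 2.7 kcal/mol with the 4-fluorophenyl member as the lower. At ωB97M-V/def2-TZVP one finds a barrier of 19.3 kcal/mol for the pentafluorophenyl member and of 15.9 kcal/mol for the 4-fluorophenyl member; between the two lies a gap of 3.4 kcal/mol, the 4-fluorophenyl member being the lower. From M06-2X/def2-TZVP to ωB97M-V/def2-TZVP the pentafluorophenyl member's barrier moves by -0.6 kcal/mol and the 4-fluorophenyl member's by -1.3 kcal/mol; the 4-fluorophenyl member's barrier less the pentafluorophenyl member's makes a gap of -2.7 kcal/mol before the change and of -3.4 kcal/mol after, a move of 0.7 kcal/mol. Across 570 counted pairs of 377 reactions in this class, a gap moves by 0.4 kcal/mol in the median where a barrier moves by 1.0 kcal/mol (sizes alone), and by 0.8 kcal/mol or less in eight pairs of ten; where the gap is called at M06-2X/def2-TZVP, in 402 pairs, the order holds at ωB97M-V/def2-TZVP in 358, turns in none and is too close to call in 44; this pair is among those counted. For a further pair of this class, the gap at M06-2X/def2-TZVP carries over to ωB97M-V/def2-TZVP as it is, within 0.8 kcal/mol in eight cases of ten; the barriers themselves move at least twice as far: 1.0 kcal/mol in the median against 0.4 kcal/mol; how true either level is lies outside these numbers. This pair's gap moves by 0.7 kcal/mol, within the 0.8 kcal/mol that eight of ten keep; the order of the two holds, with the 4-fluorophenyl member the lower at M06-2X/def2-TZVP as at ωB97M-V/def2-TZVP.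

How often such an estimate holds was counted on some computed cases of the class; for further cases it may hold less often.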